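The question is how high the barrier of the step `CC[C:1]#[C:2][CH2:6][O:4][S:3]CC>>CC[C:1](=[C:2]=[CH2:6])[S@@:3](CC)=[O:4]` stands and which numbers may carry that name. C1 carries an ethyl group and is triple-bonded to C2. C2 is joined to the methylene carbon C6, which bears O4. O4 is bonded to S3, and S3 carries a second ethyl group. As drawn, C1-S3 forms and C6-O4 breaks, while C2-C6 rises to a double bond, O4-S3 rises to a double bond and C1-C2 goes from triple to double. At the transition state, S3, O4, C6, C2 and C1 form a ring of five atoms. The step drawn here, read from left to right, is a [2,3]-sigmatropic rearrangement of a propargylic sulfenate to an allenyl sulfoxide.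

The forecaster reasoned that trading a weak sulfur-oxygen single bond and a carbon-oxygen single bond for a strong sulfinyl bond and a carbon-sulfur bond would carry the step firmly downhill. It expected the change from internal alkyne to allene to cost part of that gain. The forecaster argued that a cyclic and neutral transition state should keep the barrier down. The forecaster judged that accommodating a linear alkyne in the ring should raise the barrier a little.

To fix the terms of the answer: the level is ωB97M-V/def2-TZVP//B3LYP-D3(BJ)/def2-SVP in the gas phase and the energies are given in electronic energy, unless something else is named; a barrier is counted from the reactant at its lowest located minimum. The saddle point of this step lies at a barrier of 23.9 kcal/mol in electronic energy above the reactant at its lowest located minimum at ωB97M-V/def2-TZVP//B3LYP-D3(BJ)/def2-SVP in the gas phase. Turning to the climb itself, the blind forecast of 20.0 kcal/mol for the barrier in electronic energy above the reactant at its lowest located minimum at ωB97M-V/def2-TZVP//B3LYP-D3(BJ)/def2-SVP in the gas phase came out 3.9 kcal/mol too low.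

The answer now moves through the kinds of energy. The next kind brings a barrier of 22.1 kcal/mol in electronic energy with zero-point energy above the reactant at its lowest located minimum at ωB97M-V/def2-TZVP//B3LYP-D3(BJ)/def2-SVP in the gas phase. Enthalpy comes after it, with a barrier of 21.8 kcal/mol in enthalpy above the reactant at its lowest located minimum at ωB97M-V/def2-TZVP//B3LYP-D3(BJ)/def2-SVP in the gas phase. The free energy has a barrier of 23.2 kcal/mol in free energy (harmonic, 1 atm) above the reactant at its lowest located minimum at ωB97M-V/def2-TZVP//B3LYP-D3(BJ)/def2-SVP in the gas phase. A separate treatment of the low modes gives a barrier of 22.6 kcal/mol in free energy (low modes after Grimme, 1 atm) above the reactant at its lowest located minimum at ωB97M-V/def2-TZVP//B3LYP-D3(BJ)/def2-SVP in the gas phase. A standard state is the reference concentration to which a free energy refers, and for a dissolved species that is a fixed molarity in place of a fixed gas pressure. Referred to that state, the step has a barrier of 23.2 kcal/mol in free energy (harmonic, 1 M) above the reactant at its lowest located minimum at ωB97M-V/def2-TZVP//B3LYP-D3(BJ)/def2-SVP in the gas phase. The low-mode treatment there yields a barrier of 22.6 kcal/mol in free energy (low modes after Grimme, 1 M) above the reactant at its lowest located minimum at ωB97M-V/def2-TZVP//B3LYP-D3(BJ)/def2-SVP in the gas phase.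

The structures now stay as they are and the method changes: keeping the structures of the saddle point and of the minima on both sides as B3LYP-D3(BJ)/def2-SVP gave them, the barrier in electronic energy above the reactant at its lowest located minimum in the gas phase is 22.8 kcal/mol at B3LYP-D3(BJ)/def2-SVP, 23.6 kcal/mol at B3LYP/6-31G(d), 23.8 kcal/mol at PBE0-D3(BJ)/def2-SVP, 29.8 kcal/mol at ωB97X-D/def2-SVP and 23.9 kcal/mol at ωB97M-V/def2-TZVP. For the first of the alternatives, going from B3LYP-D3(BJ)/def2-SVP to B3LYP/6-31G(d)//B3LYP-D3(BJ)/def2-SVP, in electronic energy in the gas phase, moves the barrier, counted from the reactant at its lowest located minimum, by 0.8 kcal/mol, which counts as about the same. Likewise, going from B3LYP-D3(BJ)/def2-SVP to PBE0-D3(BJ)/def2-SVP//B3LYP-D3(BJ)/def2-SVP, in electronic energy in the gas phase, moves the barrier, counted from the reactant at its lowest located minimum, by 1.0 kcal/mol, which counts as about the same. In the third case, going from B3LYP-D3(BJ)/def2-SVP to ωB97X-D/def2-SVP//B3LYP-D3(BJ)/def2-SVP, in electronic energy in the gas phase, raises the barrier, counted from the reactant at its lowest located minimum, by 7.0 kcal/mol.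

Continuum models of the medium come last. Going from the gas phase to a conductor-like polarizable continuum model of acetonitrile at B3LYP-D3(BJ)/def2-SVP, in electronic energy, moves the barrier, counted from the reactant at its lowest located minimum, by 0.6 kcal/mol, which counts as about the same, and going from the gas phase to the SMD (solvation model based on density) continuum model of acetonitrile at B3LYP-D3(BJ)/def2-SVP, in electronic energy, moves the barrier, counted from the reactant at its lowest located minimum, by 0.0 kcal/mol, which counts as about the same. Next, going from the gas phase to a conductor-like polarizable continuum model of toluene at B3LYP-D3(BJ)/def2-SVP, in electronic energy, moves the barrier, counted from the reactant at its lowest located minimum, by 0.3 kcal/mol, which counts as about the same, and going from the gas phase to the SMD (solvation model based on density) continuum model of toluene at B3LYP-D3(BJ)/def2-SVP, in electronic energy, moves the barrier, counted from the reactant at its lowest located minimum, by 0.3 kcal/mol, which counts as about the same.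

That leaves where the step leads. The path closes with a reaction energy of -0.5 kcal/mol in electronic energy between the minima at the two ends of the path at ωB97M-V/def2-TZVP//B3LYP-D3(BJ)/def2-SVP in the gas phase. Another method gives a reaction energy of 8.4 kcal/mol in electronic energy between the minima at the two ends of the path at B3LYP-D3(BJ)/def2-SVP in the gas phase. The step also has a reaction energy of -1.9 kcal/mol in electronic energy between the separate, relaxed molecules of the two sides at ωB97M-V/def2-TZVP//B3LYP-D3(BJ)/def2-SVP in the gas phase. The blind forecast of -20.0 kcal/mol for the reaction energy in electronic energy between the separate, relaxed molecules of the two sides at ωB97M-V/def2-TZVP//B3LYP-D3(BJ)/def2-SVP in the gas phase came out 18.1 kcal/mol too low.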